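`O=[C:3]=[CH2:4].C[C:7](F)=[C:8]=O`

Notes to self on this step. C4-C8 forms and C3-C7 forms, so two new bonds have to be made. Nothing on the drawn structures breaks outright: C4-C3 drops to a single bond, and C7-C8 drops to a single bond. The partners are `[CH2:4]=[C:3]=O`, whose C4 is a bare methylene end, and `C[C:7](F)=[C:8]=O`, whose C7 carries a methyl group and a fluorine. In the product, `C[C@@:7]1(F)[C:3](=O)[CH2:4][C:8]1=O`, C7 still holds both of those groups. Reading round the drawn ring gives C7, C3, C4 and C8, so a four-membered ring closes, and the two carbonyl carbons, C3 and C8, stand opposite each other in it.

The step drawn here, read from left to right, is a [2+2] cycloaddition of two ketenes to a cyclobutane-1,3-dione.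

The saddle point and the minima on both sides were optimised at B3LYP-D3(BJ)/def2-SVP, and every other level below is a single point on those geometries. So what is open? How high is the saddle point above the two partners? How much energy does the whole step release? And how far do those numbers differ from level to level?

Barriers are counted from the separated molecules; unless something else is named they are given in electronic energy, in the gas phase, at B3LYP-D3(BJ)/def2-SVP. At the geometry's own level, the climb to the saddle point comes out as a barrier of 4.4 kcal/mol in electronic energy above the separated molecules at B3LYP-D3(BJ)/def2-SVP in the gas phase. For the step as a whole, the calculation has a reaction energy in electronic energy between the separate, relaxed molecules of the two sides at B3LYP-D3(BJ)/def2-SVP in the gas phase that comes to -34.6 kcal/mol.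

Now the single points, taken in pairs that share a functional, one basis set and then the other. The opening pair starts with a barrier of 6.0 kcal/mol in electronic energy above the separated molecules at M06-2X/6-31G(d)//B3LYP-D3(BJ)/def2-SVP in the gas phase. Its figure for the whole step is a reaction energy in electronic energy between the separate, relaxed molecules of the two sides at M06-2X/6-31G(d)//B3LYP-D3(BJ)/def2-SVP in the gas phase that comes to -39.3 kcal/mol. Set against B3LYP-D3(BJ)/def2-SVP, M06-2X/6-31G(d)//B3LYP-D3(BJ)/def2-SVP raises the barrier, counted from the separated molecules, by 1.6 kcal/mol, both in electronic energy in the gas phase.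

What happens with the other basis set? Here the saddle point has a barrier of 7.8 kcal/mol in electronic energy above the separated molecules at M06-2X/6-311+G(d,p)//B3LYP-D3(BJ)/def2-SVP in the gas phase. The two sides of the step are separated by a reaction energy in electronic energy between the separate, relaxed molecules of the two sides at M06-2X/6-311+G(d,p)//B3LYP-D3(BJ)/def2-SVP in the gas phase that comes to -34.6 kcal/mol. Set against B3LYP-D3(BJ)/def2-SVP, M06-2X/6-311+G(d,p)//B3LYP-D3(BJ)/def2-SVP raises the barrier, counted from the separated molecules, by 3.4 kcal/mol, both in electronic energy in the gas phase.

On to the second pair, with the same basis set as the level just covered. This one gives a barrier of 7.9 kcal/mol in electronic energy above the separated molecules at ωB97X-D/6-311+G(d,p)//B3LYP-D3(BJ)/def2-SVP in the gas phase. For the step as a whole, it has a reaction energy in electronic energy between the separate, relaxed molecules of the two sides at ωB97X-D/6-311+G(d,p)//B3LYP-D3(BJ)/def2-SVP in the gas phase that comes to -36.9 kcal/mol. Set against B3LYP-D3(BJ)/def2-SVP, ωB97X-D/6-311+G(d,p)//B3LYP-D3(BJ)/def2-SVP raises the barrier, counted from the separated molecules, by 3.6 kcal/mol, both in electronic energy in the gas phase.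

Its partner level, with a different basis set, gives a barrier of 9.6 kcal/mol in electronic energy above the separated molecules at ωB97X-D/def2-TZVP//B3LYP-D3(BJ)/def2-SVP in the gas phase. Across the whole step, the calculation has a reaction energy in electronic energy between the separate, relaxed molecules of the two sides at ωB97X-D/def2-TZVP//B3LYP-D3(BJ)/def2-SVP in the gas phase that comes to -34.7 kcal/mol. Set against B3LYP-D3(BJ)/def2-SVP, ωB97X-D/def2-TZVP//B3LYP-D3(BJ)/def2-SVP raises the barrier, counted from the separated molecules, by 5.2 kcal/mol, both in electronic energy in the gas phase.

One level remains, and it uses the basis set of the geometry's own level. It gives a barrier of 0.8 kcal/mol in electronic energy above the separated molecules at PBE0-D3(BJ)/def2-SVP//B3LYP-D3(BJ)/def2-SVP in the gas phase, and the same saddle point also has a barrier of 4.6 kcal/mol in electronic energy above the complex of the two partners at PBE0-D3(BJ)/def2-SVP//B3LYP-D3(BJ)/def2-SVP in the gas phase. Keep basis-set superposition in mind: with a double-zeta basis, partners that sit close use each other's basis functions, so the complex and the saddle point both come out a few kcal/mol too low relative to the separated molecules. Set against B3LYP-D3(BJ)/def2-SVP, PBE0-D3(BJ)/def2-SVP//B3LYP-D3(BJ)/def2-SVP lowers the barrier, counted from the separated molecules, by 3.6 kcal/mol, both in electronic energy in the gas phase. For the step as a whole, the last entry in these notes is a reaction energy in electronic energy between the separate, relaxed molecules of the two sides at PBE0-D3(BJ)/def2-SVP//B3LYP-D3(BJ)/def2-SVP in the gas phase that comes to -42.2 kcal/mol.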